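Bonds to follow in `C1CC1/[CH:8]=[S+:6]/[O-:3].FC(F)(F)[C:9]#[CH:1]>>FC(F)(F)[C:9]1=[CH:1][O:3][S:6][C@@H:8]1C1CC1`: C8-C9 and O3-C1 are the two new ones. Nothing is drawn as breaking outright. C8-S6 drops to a single bond, and C9-C1 drops from a triple to a double bond. Reading the atoms off the drawing for later: C8 carries the cyclopropyl group and one hydrogen, S6 stands between C8 and O3, C9 carries the trifluoromethyl group, and C1 is the alkyne end with its hydrogen. In the product, O3 is bonded to C1, C8 is bonded to C9, and S6 stays bonded to both C8 and O3. No formal charge remains on S6 or O3.

The step drawn here, read from left to right, is a 1,3-dipolar cycloaddition of a sulfine (a thiocarbonyl oxide) to an alkyne.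

Note on the geometry: the saddle point and the minima on both sides were optimised at B3LYP-D3(BJ)/def2-SVP, in the gas phase. At that saddle point the reacting atoms form a ring of five atoms. Every other level in these notes is a single point on those same geometries. Open questions: how high is the barrier of this step, and what does going to another level do to that number? How much energy separates the two sides?

Barriers are counted from the separated molecules; unless something else is named they are given in electronic energy, in the gas phase, at B3LYP-D3(BJ)/def2-SVP. Two other levels to go through, taken by functional name: the one that shares its name with the geometry's level, then the other. Taking the first, in electronic energy in the gas phase, the change from B3LYP-D3(BJ)/def2-SVP to B3LYP/6-31G(d)//B3LYP-D3(BJ)/def2-SVP raises the barrier, counted from the separated molecules, by 8.4 kcal/mol. For the second, in electronic energy in the gas phase, the change from B3LYP-D3(BJ)/def2-SVP to ωB97M-V/def2-TZVP//B3LYP-D3(BJ)/def2-SVP raises the barrier, counted from the separated molecules, by 10.8 kcal/mol.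

Now the barriers themselves, in the same order, beginning at the geometry's own level. The calculation has a barrier in electronic energy above the separated molecules at B3LYP-D3(BJ)/def2-SVP in the gas phase that comes to 5.7 kcal/mol. Beside it stands a barrier in electronic energy above the separated molecules at B3LYP/6-31G(d)//B3LYP-D3(BJ)/def2-SVP in the gas phase that comes to 14.2 kcal/mol. Then comes a barrier in electronic energy above the separated molecules at ωB97M-V/def2-TZVP//B3LYP-D3(BJ)/def2-SVP in the gas phase that comes to 16.5 kcal/mol.

Finally the whole step, from the two reactants to the product, again in that order. Computed, the step has a reaction energy in electronic energy between the separate, relaxed molecules of the two sides at B3LYP-D3(BJ)/def2-SVP in the gas phase that comes to -73.4 kcal/mol. Beside it stands a reaction energy in electronic energy between the separate, relaxed molecules of the two sides at B3LYP/6-31G(d)//B3LYP-D3(BJ)/def2-SVP in the gas phase that comes to -64.1 kcal/mol. Then comes a reaction energy in electronic energy between the separate, relaxed molecules of the two sides at ωB97M-V/def2-TZVP//B3LYP-D3(BJ)/def2-SVP in the gas phase that comes to -60.3 kcal/mol.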